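Let us take this one slowly, and you start, as always, with the drawing. The reactant is `O[C@@H]1C=C[CH2:2][C@@H:5]1[CH3:4]`, a five-membered carbon ring. What sits where? C5 is a ring carbon that carries the methyl group C4, and its other ring neighbour is the carbon that bears the hydroxyl group. C2 is the ring carbon next to C5; it is a methylene position, H2 is one of its hydrogens, and on its other side C2 is joined to the ring's double bond. The products are methane, `[CH4:4]`, and the ring `OC1C=C[CH:2]=[CH:5]1`.

Which bonds have to change to get there? Read them off. C2-H2 breaks. C4-C5 breaks. C4-H2 forms, and that gives you the methane. C5-C2, drawn single in the reactant, rises to a double bond in the ring product. Count the reacting atoms: C2, H2, C4 and C5 make up a ring of four atoms at the transition state.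

Now the questions, and I want you to keep them open while we walk. Where along the path does the transition state lie? How high is it? And does the methyl group let go of the ring and pick up the hydrogen in one motion, or one after the other?

Two conventions before any number. On the bonds, by bond order is meant the Wiberg bond order in the IAO basis. On the energies, what follows is electronic energy at B3LYP-D3(BJ)/def2-SVP in the gas phase wherever nothing else is named, with each barrier counted from the minimum at the reactant end of the path.

Begin close to the reactant end and look at three things in the molecule: the gap between the methyl carbon and the hydrogen, the bond that holds this hydrogen on the ring, and the bond that holds the methyl group on the ring. The calculation gives that at 7% of the stretch of the path in which the bonds change the electronic energy at B3LYP-D3(BJ)/def2-SVP in the gas phase is 62.6 kcal/mol above the minimum at the reactant end of the path, with C4-H2 at 2.19 Å (bond order 0.01), C2-H2 at 1.11 Å (0.87), C4-C5 at 2.03 Å (0.92).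

Where is the top? The calculation finds that the transition state lies at 44% of the stretch of the path in which the bonds change. For the height of this saddle point it gives a barrier of 107.8 kcal/mol in electronic energy above the minimum at the reactant end of the path at B3LYP-D3(BJ)/def2-SVP in the gas phase. On the same geometry the second method gives a barrier of 112.3 kcal/mol in electronic energy above the minimum at the reactant end of the path at ωB97M-V/def2-TZVP//B3LYP-D3(BJ)/def2-SVP in the gas phase.

What do you look at next? Step just past the top and ask where the hydrogen stands between its two carbons, and what the bond order of the methyl-to-ring bond is. The calculation finds that at 52% of the stretch of the path in which the bonds change the electronic energy at B3LYP-D3(BJ)/def2-SVP in the gas phase is 104.4 kcal/mol above the minimum at the reactant end of the path, with C4-H2 at 1.48 Å (bond order 0.28), C2-H2 at 1.54 Å (0.14), C4-C5 at 2.13 Å (0.25).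

That leaves the question of sequence for the methyl carbon's two bonds, the one to the ring and the one to the hydrogen. Here the calculation finds that along the path C4-C5 changes before C4-H2.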